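I start with what the two paths share. Both leave from one molecule, `F[C:5]1=[CH:7][CH2:4][N:6]=[N:2][C@H:8]1c1ccccc1`. It is a six-membered ring with two nitrogens in it. I walk round the ring and keep the atom numbers all the way through. C8 carries the phenyl group and a hydrogen, and it is bonded to N2. N2 is double-bonded to N6. N6 is bonded to C4, a methylene carbon. C4 is bonded to C7. C7 is double-bonded to C5. C5 carries the fluorine and is bonded to C8.

Now the bonds. Two bonds break. C4-N6 breaks. C8-N2 breaks. That frees the two ring nitrogens as a nitrogen molecule, and N2-N6 rises to a triple bond. The carbons reorganise in the same step. C4-C7 rises to a double bond. C5-C8 rises to a double bond. C7-C5 drops to a single bond. What is left is a chain of four carbons. The fluorine stays on C5 and the phenyl group stays on C8.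

Up to here the two paths are identical. Where do they part? They part at the geometry of the double bond between C5 and C8. One path ends in the Z-alkene `C=C/C(F)=C/c1ccccc1`. The other ends in the E-alkene `C=C/C(F)=C\c1ccccc1`. In labelled form the Z-alkene path is `F[C:5]1=[CH:7][CH2:4][N:6]=[N:2][C@H:8]1c1ccccc1>>F/[C:5]([CH:7]=[CH2:4])=[CH:8]\c1ccccc1.[N:6]#[N:2]`. The E-alkene path is `F[C:5]1=[CH:7][CH2:4][N:6]=[N:2][C@H:8]1c1ccccc1>>F/[C:5]([CH:7]=[CH2:4])=[CH:8]/c1ccccc1.[N:6]#[N:2]`. Both paths change the same bonds, and the product geometry tells them apart.

I write down what is open. How long are the two breaking bonds at each transition state? How high is each barrier, counted from the common reactant? Which path has the smaller barrier? Does any distance go along with it?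

I go to the Z-alkene saddle point and look at the two breaking bonds. The optimised structure has lengths of 1.66 Å for C4-N6 and 1.92 Å for C8-N2 at the Z-alkene transition state. I do the same on the other path. There the calculation finds lengths of 1.68 Å for C4-N6 and 1.99 Å for C8-N2 at the E-alkene transition state.

Now I need heights, and one common zero for them. Barriers are counted from the reactant at its lowest located minimum; unless something else is named they are given in electronic energy, in the gas phase, at ωB97M-V/def2-TZVP//B3LYP-D3(BJ)/def2-SVP. Going from the Z-alkene path to the E-alkene path raises the barrier in electronic energy above the reactant at its lowest located minimum at ωB97M-V/def2-TZVP//B3LYP-D3(BJ)/def2-SVP in the gas phase by 2.2 kcal/mol, from 10.7 kcal/mol to 12.9 kcal/mol. I commit to the verdict. The Z-alkene path is favoured over the E-alkene path, of the paths computed. The geometries carry energies of their own, and I check those too. The barrier in electronic energy above the reactant at its lowest located minimum at B3LYP-D3(BJ)/def2-SVP in the gas phase on the Z-alkene path, 6.7 kcal/mol, is lower than that on the E-alkene path, 8.2 kcal/mol. Next I look at the overall step. The reaction energy in electronic energy between the separate, relaxed molecules of the two sides at ωB97M-V/def2-TZVP//B3LYP-D3(BJ)/def2-SVP in the gas phase on the Z-alkene path, -42.0 kcal/mol, is lower than that on the E-alkene path, -40.0 kcal/mol.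

I return to the two saddle points. How far along are they? I fix the measure for that question. Bond orders are Wiberg bond orders in the IAO basis, at B3LYP-D3(BJ)/def2-SVP. The transition state is early in both paths. What else do the two structures share? The two paths are about the same in the C4-N6 distance, the mean share of their change in bond order that the two breaking bonds have made and the synchronicity, all at the transition state. I turn to the other breaking bond, and I put its two saddle-point values side by side. C8-N2 at the Z-alkene transition state, 1.92 Å, is shorter than that bond at the E-alkene transition state, 1.99 Å. Does the barrier go along with the C8-N2 distance here? In this pair the lower barrier in electronic energy above the reactant at its lowest located minimum at ωB97M-V/def2-TZVP//B3LYP-D3(BJ)/def2-SVP in the gas phase goes with the shorter C8-N2 distance at the transition state.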